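`NC1N[C:2](=O)[NH:8][CH:1]=[CH:7]1`

Notes to self on a ring contraction. The bonds first: C2-C7 forms and N8-C2 breaks. Beside these, N8-C1 rises to a double bond and C1-C7 drops to a single bond. The whole change is `NC1N[C:2](=O)[NH:8][CH:1]=[CH:7]1>>[H]/[N:8]=[CH:1]/[CH:7]1C(N)N[C:2]1=O`.

Reading the reactant `NC1N[C:2](=O)[NH:8][CH:1]=[CH:7]1`: a six-membered ring. The carbonyl carbon C2 carries two ring nitrogens, one of them N8. N8 is bonded to C1, C1 is doubly bonded to C7, and C7 is attached to the ring carbon that bears the amino group. That carbon is attached to the other ring nitrogen, which leads back to C2.

Reading the product `[H]/[N:8]=[CH:1]/[CH:7]1C(N)N[C:2]1=O`: a four-membered ring made of C7, the amino-bearing carbon, the remaining ring nitrogen and C2. C1 and N8 now hang outside this ring on C7, as an imine group with one hydrogen on N8. So the carbonyl carbon has moved from N8 to C7. At the transition state the reacting atoms C2, N8, C1 and C7 form a ring of four atoms.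

Questions to carry along the path. How high is the barrier? Where on the path does the transition state lie? Do the making of C2-C7 and the breaking of N8-C2 go together, or one after the other?

Two conventions, so I do not have to look them up again. On energies, barriers are counted from the minimum at the reactant end of the path; unless something else is named they are given in electronic energy, in the gas phase, at B3LYP-D3(BJ)/def2-SVP. On bonding, the bond orders are of Wiberg's kind, in the IAO basis.

Start at the reactant end and look at the two distances around C2, the one to N8 and the one to C7. The computed path shows that at 3% of the stretch of the path in which the bonds change the electronic energy at B3LYP-D3(BJ)/def2-SVP in the gas phase is 37.2 kcal/mol above the minimum at the reactant end of the path, with C2-C7 at 2.55 Å (bond order 0.01), N8-C2 at 1.46 Å (0.95).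

Next, the top. Where is it? In the calculation the transition state comes at 54% of the stretch of the path in which the bonds change. The height there is a barrier of 82.4 kcal/mol in electronic energy above the minimum at the reactant end of the path at B3LYP-D3(BJ)/def2-SVP in the gas phase. Single-point energies on the same geometries give a barrier of 81.7 kcal/mol in electronic energy above the minimum at the reactant end of the path at ωB97M-V/def2-TZVP//B3LYP-D3(BJ)/def2-SVP in the gas phase.

Now go past the top, toward the product end, and check the same two distances around C2 again, with their bond orders. On this side of the path at 75% of the stretch of the path in which the bonds change the electronic energy at B3LYP-D3(BJ)/def2-SVP in the gas phase is 68.2 kcal/mol above the minimum at the reactant end of the path, with C2-C7 at 2.02 Å (bond order 0.56), N8-C2 at 2.33 Å (0.09).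

That leaves the question of sequence. Each bond has a point of its own to compare: N8-C2 is half changed at 39% of the stretch of the path in which the bonds change, and C2-C7 is half changed at 66% of that stretch. As for the sequence, along the path C2-C7 lags behind N8-C2.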